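What changes between the two sides of this step, and what can I say about its reaction energy?

Let us read both sides as drawn, beginning with the groups on the atoms that react: `COC(=O)c1ccc([C:3]#[N+:7][CH-:6]/[CH:4]=[N:1]/C)cc1>>COC(=O)c1ccc(-[c:3]2[n:1](C)[cH:4][cH:6][n:7]2)cc1`.

The step drawn here, read from left to right, is a ring closure of a C-imidoyl nitrile ylide to an imidazole.

On the left stands one open-chain molecule. C3 carries a benzene ring, and that ring has a methyl ester group in the para position. N1, at the other end of the chain, carries a methyl group. These two groups sit on the two atoms that become bonded. C3 is joined by a triple bond to N7, which bears a formal positive charge. C6, next to N7, bears a formal negative charge, and the molecule is neutral overall. C4 is joined by a double bond to N1, an imine unit with its methyl group on the nitrogen.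

On the right stands an isomer of that molecule, with a five-membered imidazole ring and no formal charges. The new bond is C3-N1, and it closes the ring. No bond is lost. The methyl group and the benzene ring now stand on adjacent ring atoms, N1 and C3. Drawn with localised double bonds, the ring shows these changes as well. C3-N7 drops from a triple to a double bond. C4-N1 drops to a single bond. C6-C4 rises to a double bond. The formal charges on N7 and C6 are gone.

Each reaction energy is the difference between the reactant and the product, each at its lowest located minimum: what the product side has, less what the reactant side has; in this class one molecule becomes another; a single level serves throughout, B3LYP-D3(BJ)/def2-SVP in the gas phase, for geometries and harmonic frequencies too; 298.15 K, every species an ideal gas at 1 atm; the entropy term means minus the temperature times the entropy of the product side less that of the reactant side, so lost entropy shows as a plus.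

A correction of +5.8 kcal/mol leads from this step's reaction energy of -58.2 kcal/mol in electronic energy to -52.4 kcal/mol in free energy.

The correction splits into +2.2 kcal/mol from zero-point energy and thermal enthalpy and +3.6 kcal/mol from the entropy term.

Over all 17,607 computed steps in which one molecule becomes another, whatever their class, none larger than 26 non-hydrogen atoms, the correction has a median of +0.1 kcal/mol, and four in five lie between -1.6 kcal/mol and +3.1 kcal/mol; so the rule by the count of molecules reads, for a step of no known class: its electronic reaction energy unchanged, with 3.0 kcal/mol as the margin.

In this class by itself 77 steps are counted: a median correction of +4.9 kcal/mol, with four in five from +3.8 kcal/mol to +5.8 kcal/mol; the step told here stands at the upper end of that range.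

With the class known, add 4.9 kcal/mol to a further step's electronic reaction energy to get the one in free energy, with a margin of 1.1 kcal/mol, and at least four in five of the counted corrections lie that near the median; both margins are on the correction between the two kinds of energy, neither on the level's own error.

On this step the rule by the count of molecules adds nothing: -58.2 kcal/mol against -52.4 kcal/mol computed, 5.8 kcal/mol apart, outside the count's margin of 3.0 kcal/mol.

With the class known, -58.2 kcal/mol plus 4.9 kcal/mol comes to -53.3 kcal/mol, which leaves 0.9 kcal/mol to the computed -52.4 kcal/mol, inside the class's margin of 1.1 kcal/mol; the nearer estimate is the class's. B3LYP-D3(BJ)/def2-SVP puts this step's electronic reaction energy too high: on the same geometries ωB97M-V/def2-TZVP gives -67.4 kcal/mol.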